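Which way round does an acetyl diazo compound join an alkyne with two different ends, and how high is the barrier each way?

Let us begin with what the drawings tell us. The diazo partner is `CC(=O)[CH:4]=[N+:7]=[N-:9]`. Its carbon C4 carries one hydrogen and an acetyl group, and it is joined to N7, which in turn is joined to the terminal nitrogen N9. The alkyne is `COC[C:3]#[C:2]C`. A triple bond joins C2 and C3, C2 carries a methyl group, and C3 carries a methoxymethyl group.

The two ends of the alkyne differ, and that gives the fork: the diazo compound can add to it in two ways. Path 1 is `CC(=O)[CH:4]=[N+:7]=[N-:9].COC[C:3]#[C:2]C>>COC[C:3]1=[C:2](C)[C@H:4](C(C)=O)[N:7]=[N:9]1`. Here C4-C2 forms and N9-C3 forms. Path 2 is `CC(=O)[CH:4]=[N+:7]=[N-:9].COC[C:3]#[C:2]C>>COC[C:3]1=[C:2](C)[N:9]=[N:7][C@@H:4]1C(C)=O`. Here C4-C3 forms and N9-C2 forms. Both products are five-membered rings holding C2, C3, C4, N7 and N9, and in both C4-N7 drops to a single bond. The triple bond between C2 and C3 becomes a double bond in the ring. On path 1 the methyl-bearing carbon ends up bonded to C4 and the methoxymethyl-bearing carbon to N9. On path 2 these places are swapped.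

What could one say from the structures alone? The forecaster reasoned that the two alkyne substituents would push electron density in opposite directions and that both effects would be small. The forecaster judged that the room around the new bond to C4 would then decide the matter. It thought that the methoxymethyl group was larger than the methyl group and that it would cost more beside C4. It reasoned that the slender N9 would tolerate the methoxymethyl group easily. The forecaster expected that path 1 would have the lower barrier.

Here the level is ωB97M-V/def2-TZVP//B3LYP-D3(BJ)/def2-SVP in the gas phase, energies are told in electronic energy and a barrier is measured from the separated molecules, save where something else is named. The blind forecast that path 1 would have the lower barrier does not hold: the barrier in electronic energy above the separated molecules at ωB97M-V/def2-TZVP//B3LYP-D3(BJ)/def2-SVP in the gas phase on path 2, 18.8 kcal/mol, and that on path 1, 18.5 kcal/mol, are about the same. Put as a gap, the barrier in electronic energy above the separated molecules at ωB97M-V/def2-TZVP//B3LYP-D3(BJ)/def2-SVP in the gas phase of path 1 and that of path 2 lie 0.3 kcal/mol apart, which counts as about the same. Path 1 and path 2 lie too close to name a winner.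

Now let us look at the two transition states themselves. At each one the reacting atoms form a ring of five atoms, and in both the acetyl carbonyl group is s-trans to the reacting C4-N7 double bond. By bond order is meant the Wiberg bond order in the IAO basis, by charge the IAO charge, at B3LYP-D3(BJ)/def2-SVP. How far have the new bonds come on path 1? C4-C2 has made 29% of its change in bond order at the transition state of path 1, and N9-C3 has made 27% of its change in bond order. And on path 2? C4-C3 has made 29% of its change in bond order at the transition state of path 2, and N9-C2 has made 26% of its change in bond order. For that pair of bonds, at the transition state of path 2, C4-C3 and N9-C2 are about equally far along. Taking the whole path into view, the transition state is early in both paths.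

Next, the charges. At the two alkyne carbons, path 1 has C2 with a charge of -0.05 e at the transition state of path 1 and C3 with a charge of -0.10 e. Path 2 has C3 with a charge of -0.10 e at the transition state of path 2 and C2 with a charge of -0.06 e. On the diazo side, the two paths are about the same in the charge on C4 and the charge on N9, all at the transition state.

What about the two ring products? In the calculation, the reaction energy in electronic energy between the separate, relaxed molecules of the two sides at ωB97M-V/def2-TZVP//B3LYP-D3(BJ)/def2-SVP in the gas phase on path 2, -50.1 kcal/mol, and that on path 1, -49.5 kcal/mol, are about the same.

And how do the barriers look at the level used for the geometries? There the computed result is that the barrier in electronic energy above the separated molecules at B3LYP-D3(BJ)/def2-SVP in the gas phase on path 2, 14.7 kcal/mol, and that on path 1, 14.5 kcal/mol, are about the same.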